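Bonds to sort out in `COC(=O)c1ccc([SiH2:8][C:6](C)=[O:2])cc1>>COC(=O)c1ccc([SiH2:8][O:2][C:6]C)cc1`: Si8-O2 has to be made and Si8-C6 has to be broken. As drawn, from left to right, this step is a 1,2-shift of silicon from carbon to oxygen in an acylsilane.

Note to self: read the reactant from the ring outward. The molecule is a benzene ring with two substituents para to each other. One is a methyl ester group, attached through its carbonyl carbon. The other is a silyl group, attached through silicon. The ester group and the ring stand unchanged on both sides of the arrow.

Now the reacting atoms. Si8 carries four bonds in the reactant: one to a ring carbon, two to hydrogens and one to C6. C6 has three neighbours: Si8, a methyl group and O2, with a double bond to O2. O2 is terminal, with C6 as its one neighbour. The three atoms form a chain, Si8 to C6 to O2, and silicon starts at one end of it, bonded to C6, the middle atom. Si8-C6 breaks, Si8-O2 forms, and C6-O2 drops to a single bond. The methyl group stays on C6, and the two hydrogens and the ring stay on Si8.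

What is new in the product is the Si8-O2 bond, which puts O2 between silicon and C6. C6 now bears two groups, the methyl group and O2, and it is drawn with two bonds and a neutral charge. The two structures are isomers, both neutral as drawn.

Both barriers are electronic energies in the gas phase, counted from the reactant at its lowest located minimum, on geometries from B3LYP-D3(BJ)/def2-SVP. 34.4 kcal/mol at B3LYP/def2-SVP, 35.0 kcal/mol at B3LYP-D3(BJ)/def2-SVP: this step's barrier moves by +0.6 kcal/mol between the two. That move has a median of +1.3 kcal/mol in its class (81 steps computed alike) and runs from +0.6 kcal/mol to +2.1 kcal/mol in eight of ten: this step lies at the lower edge of that span. In eight of ten or more of these steps the class's median, added to the barrier at B3LYP/def2-SVP, gave the barrier at B3LYP-D3(BJ)/def2-SVP to within 0.8 kcal/mol: on a next step of the class computed alike allow for that much. This step's own sum, 35.7 kcal/mol, misses its barrier at B3LYP-D3(BJ)/def2-SVP by 0.7 kcal/mol: within the allowance; taken as it is, the barrier at B3LYP/def2-SVP misses that at B3LYP-D3(BJ)/def2-SVP by 0.6 kcal/mol; this step is one of the 81 steps counted. B3LYP-D3(BJ)/def2-SVP puts this step's barrier too high: on the same geometries ωB97M-V/def2-TZVP gives 27.3 kcal/mol.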